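`C[C:7]#[N+:2][N-:9][C:6](C1OCCO1)=[CH2:8]`

Reading the drawing for later: a methyl group sits on C7, a dioxolane ring sits on C6, joined through the carbon between its two oxygens, and C8 is a methylene end, in `C[C:7]#[N+:2][N-:9][C:6](C1OCCO1)=[CH2:8]>>C[C:7]1=[N:2][N:9]=[C:6](C2OCCO2)[CH2:8]1`.

As drawn, from left to right, this step is a 1,5-electrocyclisation of an N-vinyl nitrile imine.

The left side is one open-chain molecule, neutral overall, with two formal charges: plus on N2 and minus on N9. Five atoms run along that chain from C7 through N2, N9 and C6 to C8. C7 is triple-bonded to N2 and C6 is double-bonded to C8. The right side is one molecule with no formal charges, and those same five atoms make up its ring, with the two nitrogens adjacent. C7-C8 is the new bond, and it closes the ring. One of its ends bears the methyl group and the other bears two hydrogens. The dioxolane ring stands one atom along from the new bond, on C6. No bond breaks outright in the drawing. C7-N2 is drawn triple on the left and double on the right. C6-C8 drops to a single bond. N9-C6 rises to a double bond. The formal plus on N2 and the formal minus on N9 are gone on the right.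

Energies, geometries and harmonic frequencies alike come from B3LYP-D3(BJ)/def2-SVP, gas phase; a reaction energy here is the product side's energy less the reactant side's, taken between the reactant and the product, each at its lowest located minimum; throughout this class one molecule becomes another; free energies are for ideal gases at 298.15 K, each species at 1 atm. This step's reaction energy is -38.0 kcal/mol in electronic energy and -34.5 kcal/mol in free energy: a correction of +3.5 kcal/mol. This correction is made of +0.5 kcal/mol in zero-point energy and thermal enthalpy and +3.0 kcal/mol in the entropy term. Taking every class together, over 14,077 computed steps in which one molecule becomes another, none larger than 26 non-hydrogen atoms, the correction has a median of 0.0 kcal/mol, and four in five lie between -1.7 kcal/mol and +2.8 kcal/mol; so a step of no known class is estimated by its electronic reaction energy unchanged, with 2.8 kcal/mol as the margin. For the 133 steps counted in this class alone the correction has a median of +3.5 kcal/mol and spans +2.4 kcal/mol to +4.0 kcal/mol in four cases of five; this step's own correction lies inside that range. With the class known, add 3.5 kcal/mol to a further step's electronic reaction energy to get the one in free energy, with a margin of 1.1 kcal/mol, as far as that range reaches from the median; both margins are on the correction between the two kinds of energy, neither on the level's own error. This step by the coarser rule: -38.0 kcal/mol unchanged, against -34.5 kcal/mol from the calculation, a gap of 3.5 kcal/mol, outside that rule's margin of 2.8 kcal/mol. The class's rule on this step: -38.0 kcal/mol plus 3.5 kcal/mol gives -34.5 kcal/mol, which is the computed value to the tenth; here the class's rule comes nearer. With the geometries unchanged, a better level, ωB97M-V/def2-TZVP, gives this step an electronic reaction energy of -49.0 kcal/mol.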